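The forecaster thought of one question on seeing the structures: what kind of step is this? I ask it too. I write the step down: `FC(F)(F)[C:4](=[CH2:5])/[CH:7]=[CH:9]/CCC/[CH:6]=[CH:1]/C(F)(F)F>>FC(F)(F)[C:4]1=[CH:7][C@H:9]2CCC[C@H:6]2[C@H:1](C(F)(F)F)[CH2:5]1`. As drawn, from left to right, this step is an intramolecular Diels-Alder reaction.

I read the drawing atom by atom. C5, C4, C7 and C9 make up the diene, and C4 carries a trifluoromethyl group. C6 and C1 make up the dienophile, and C1 carries the second trifluoromethyl group. Three methylene carbons link C9 to C6. C5-C1 forms. C9-C6 forms. C4-C7 rises to a double bond. C5-C4, C7-C9 and C1-C6 each drop to a single bond. The product has a six-membered ring and a five-membered ring, and they meet at C9-C6. That much is plain from the drawing, and I commit to it.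

Now the forecast. The forecaster reasoned that the trifluoromethyl group on C1 would withdraw electron density from the dienophile and lower the barrier. It thought the trifluoromethyl group on C4 would pull density out of the diene and partly cancel that gain. It reasoned that the short tether should cost something in reaching the folded geometry. It also thought the constrained approach would keep the two pi systems from parallel alignment. So the forecaster concluded that the barrier should stand somewhat above that of an activated intermolecular case.

The forecaster expected the two forming bonds to be unequal. It reasoned that the forming five-membered ring should pull C9-C6 in. It argued that C9-C6 should be the shorter and more developed bond, with only hydrogens and the tether as substituents on its two carbons. The forecaster reasoned that the trifluoromethyl group at C1 and the electron-poor C4 beside C5 would hold C5-C1 back. It expected that bond to be noticeably longer. It pictured both bonds as partial and still well beyond their final lengths. That should put the transition state central on the path.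

That is the forecast. I take the calculation one item at a time, and the energy comes first. What follows is electronic energy with zero-point energy at ωB97M-V/def2-TZVP on geometries from B3LYP-D3(BJ)/def2-SVP in the gas phase wherever nothing else is named, with each barrier counted from the minimum at the reactant end of the path. The climb comes out as a 24.0 kcal/mol barrier in electronic energy with zero-point energy above the minimum at the reactant end of the path at ωB97M-V/def2-TZVP//B3LYP-D3(BJ)/def2-SVP in the gas phase. The blind forecast of 24.0 kcal/mol for the barrier in electronic energy with zero-point energy above the minimum at the reactant end of the path at ωB97M-V/def2-TZVP//B3LYP-D3(BJ)/def2-SVP in the gas phase was exactly right, which counts as a hit. Over the whole step the calculation has a reaction energy of -38.7 kcal/mol in electronic energy with zero-point energy between the minima at the two ends of the path at ωB97M-V/def2-TZVP//B3LYP-D3(BJ)/def2-SVP in the gas phase.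

Next, the shape of the path. The path runs in one stage. This path is the cis one, with a cis ring fusion at the saddle point. I want the end of the path for scale. There I find C5-C1 measuring 1.53 Å at the product end of the path and C9-C6 measuring 1.56 Å.

I go to the saddle point and take the bond at C1. The optimised structure has C5-C1 measuring 2.22 Å at the transition state. The forecast of 2.38 Å for C5-C1 was 0.16 Å too long. Now the bond inside the tether. The same structure has C9-C6 measuring 2.32 Å. The forecast of 2.14 Å for C9-C6 was 0.18 Å too short. I set the two side by side: C9-C6 at the transition state, 2.32 Å, is longer than C5-C1, 2.22 Å.

Lengths alone will not do, so I turn to the electrons. The charges are IAO charges and the bond orders are of Wiberg's kind, in the IAO basis, at B3LYP-D3(BJ)/def2-SVP. The two new bonds show a C5-C1 bond order of 0.37 at the transition state and a C9-C6 bond order of 0.30. Along the diene I read a C4-C7 bond order of 1.33, a C5-C4 bond order of 1.47 and a C7-C9 bond order of 1.52. The dienophile's bond shows a C1-C6 bond order of 1.49.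

I check the four carbons that make the new bonds. The calculation starts with C5 with a charge of -0.26 e at the reactant end of the path and moves on to C5 with a charge of -0.24 e at the transition state. Its partner begins as C1 with a charge of -0.20 e at the reactant end of the path and continues as C1 with a charge of -0.20 e at the transition state. On the tether side I read C9 with a charge of -0.10 e at the reactant end of the path, then C9 with a charge of -0.11 e at the transition state. Across from it I read C6 with a charge of -0.09 e at the reactant end of the path, then C6 with a charge of -0.11 e at the transition state.

One question remains: how far have the new bonds come? C5-C1 stands at 37% of its change in bond order, and C9-C6 stands at 31% of its change in bond order. On average the two forming bonds stand at 34% of their change in bond order. The pair has a synchronicity of 0.92 at the transition state. The blind forecast that the transition state would be central does not hold: the transition state is early.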